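How far apart do the barriers of one saddle point lie when the structures stay the same and the level of theory differs?

Let us take one case and begin with the two partners. In `CC[N:1]=[N+:8]=[N-:9]` an ethyl group sits on N1, and N8 stands between N1 and N9, with N9 at the open end of the chain. In `C[C:5]#[C:7]C1OCCO1` the triple bond runs between C5 and C7. C5 carries a methyl group, and C7 carries a five-membered ring with two oxygen atoms, joined through the ring carbon that lies between those oxygens. The step as drawn is `CC[N:1]=[N+:8]=[N-:9].C[C:5]#[C:7]C1OCCO1>>CC[n:1]1[n:8][n:9][c:7](C2OCCO2)[c:5]1C`. The step drawn here, read from left to right, is a 1,3-dipolar cycloaddition of an azide to an alkyne. Two bonds form, N1-C5 and N9-C7, and the product holds a five-membered ring of N1, N8, N9, C7 and C5. At the saddle point the reacting atoms form a ring of five atoms.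

That saddle point and the minima on both sides were optimised at B3LYP-D3(BJ)/def2-SVP, and every other level here is a single point on those structures. How high is the barrier at the geometry's own level? What does each further level give for the barrier and the reaction energy, and what is the shift?

Unless something else is named, barriers are counted from the complex of the two partners and given in electronic energy, in the gas phase, at B3LYP-D3(BJ)/def2-SVP. For this step the calculation gives a barrier of 22.3 kcal/mol in electronic energy above the complex of the two partners at B3LYP-D3(BJ)/def2-SVP in the gas phase. Beside it stands a reaction energy of -69.4 kcal/mol in electronic energy between the minima at the two ends of the path at B3LYP-D3(BJ)/def2-SVP in the gas phase.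

Take the next level now. On those geometries the step comes to a barrier of 25.0 kcal/mol in electronic energy above the complex of the two partners at M06-2X/6-31G(d)//B3LYP-D3(BJ)/def2-SVP in the gas phase. Next comes a reaction energy of -74.9 kcal/mol in electronic energy between the minima at the two ends of the path at M06-2X/6-31G(d)//B3LYP-D3(BJ)/def2-SVP in the gas phase. From B3LYP-D3(BJ)/def2-SVP to M06-2X/6-31G(d)//B3LYP-D3(BJ)/def2-SVP the barrier, counted from the complex of the two partners, rises by 2.7 kcal/mol; both barriers are in electronic energy in the gas phase.

Now the basis set changes. On the same structures the step has a barrier of 27.4 kcal/mol in electronic energy above the complex of the two partners at M06-2X/def2-TZVP//B3LYP-D3(BJ)/def2-SVP in the gas phase. With it goes a reaction energy of -68.8 kcal/mol in electronic energy between the minima at the two ends of the path at M06-2X/def2-TZVP//B3LYP-D3(BJ)/def2-SVP in the gas phase. From B3LYP-D3(BJ)/def2-SVP to M06-2X/def2-TZVP//B3LYP-D3(BJ)/def2-SVP the barrier, counted from the complex of the two partners, rises by 5.1 kcal/mol; both barriers are in electronic energy in the gas phase.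

Another functional enters. On those geometries the step has a barrier of 25.4 kcal/mol in electronic energy above the complex of the two partners at ωB97X-D/def2-SVP//B3LYP-D3(BJ)/def2-SVP in the gas phase. Beside it stands a reaction energy of -77.4 kcal/mol in electronic energy between the minima at the two ends of the path at ωB97X-D/def2-SVP//B3LYP-D3(BJ)/def2-SVP in the gas phase. From B3LYP-D3(BJ)/def2-SVP to ωB97X-D/def2-SVP//B3LYP-D3(BJ)/def2-SVP the barrier, counted from the complex of the two partners, rises by 3.1 kcal/mol; both barriers are in electronic energy in the gas phase.

The basis set changes again. Here the step has a barrier of 25.7 kcal/mol in electronic energy above the complex of the two partners at ωB97X-D/6-311+G(d,p)//B3LYP-D3(BJ)/def2-SVP in the gas phase. Next comes a reaction energy of -72.9 kcal/mol in electronic energy between the minima at the two ends of the path at ωB97X-D/6-311+G(d,p)//B3LYP-D3(BJ)/def2-SVP in the gas phase. From B3LYP-D3(BJ)/def2-SVP to ωB97X-D/6-311+G(d,p)//B3LYP-D3(BJ)/def2-SVP the barrier, counted from the complex of the two partners, rises by 3.4 kcal/mol; both barriers are in electronic energy in the gas phase.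

One level remains. What does it give? On the same geometries the step comes to a barrier of 21.6 kcal/mol in electronic energy above the complex of the two partners at PBE0-D3(BJ)/def2-SVP//B3LYP-D3(BJ)/def2-SVP in the gas phase. With it goes a reaction energy of -79.1 kcal/mol in electronic energy between the minima at the two ends of the path at PBE0-D3(BJ)/def2-SVP//B3LYP-D3(BJ)/def2-SVP in the gas phase. From B3LYP-D3(BJ)/def2-SVP to PBE0-D3(BJ)/def2-SVP//B3LYP-D3(BJ)/def2-SVP the barrier, counted from the complex of the two partners, moves by 0.7 kcal/mol: the two values count as about the same; both barriers are in electronic energy in the gas phase.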